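We begin where the forecaster began, with the step on the board: `c1cc(ccc1S(=O)(=O)N1[C@@H](c2c(C[CH2:5]1)cccc2)CC(NC1CCCCCC1)=O)C.c12C([N:6](C(=O)c1cccc2)[O:3])=O>>c1cc2C[CH:5]N([C@H](CC(NC3CCCCCC3)=O)c2cc1)S(c1ccc(C)cc1)(=O)=O.[N:6]1(C(=O)c2c(C1=O)cccc2)[OH:3]`. The forecaster was shown the structures, the bonds that change, the method and the questions, but no number. In kind, the step is a hydrogen atom transfer to the phthalimide N-oxyl radical.

The forecaster thought at once of the sulfonyl group on the nitrogen next to C5. The forecaster reasoned that this group would pull the nitrogen lone pair away, and that the lone pair would give the developing radical only modest stabilisation. C5 should also get no benzylic help, because the aromatic ring would sit one carbon further away. The forecaster concluded that the C5-H5 bond would stay fairly strong. It judged that bond somewhat stronger than the new oxygen-hydrogen bond. The abstracting oxygen should be electrophilic and should prefer electron-rich hydrogens. The forecaster argued that the sulfonyl group would weaken that polar help at the saddle point, while some nitrogen donation would remain. Contacts between the partners should be partly given up on the climb, and that should add a little to the barrier. For the geometry, the forecaster expected the transferring hydrogen to sit nearer to oxygen in relative terms. It expected C5-H5 to be stretched from its normal length. H5-O3 should stay above a finished oxygen-hydrogen bond.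

Now we turn to the calculation. Energies and coordinates were obtained with OrbMol v2 (a neural network potential). The potential imitates ωB97M-V/def2-TZVPD. The electronic energies were corrected by a small network trained on related steps at the potential's target DFT level. For the energies we write down the setting: gas-phase electronic energy, with barriers measured from the partners' complex.

The calculation arrives at a 22.1 kcal/mol barrier, and the blind guess of 16.5 kcal/mol for the barrier was 5.6 kcal/mol too low. Beside that height we write a reaction energy that comes to 10.5 kcal/mol from the first minimum to the last, with the products together as one complex. A single arrangement and conformer of the partners was followed, and a lower one may exist.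

Now for the geometry, one bond at a time. On the left of our drawing, H5 sits on C5, in the ring that holds the sulfonamide nitrogen, and O3 sits on N6. On the right, the former H5 sits on O3 and C5 bears the unpaired electron. We take the breaking bond now. The substrate has C5-H5 measuring 1.09 Å at the reactant end, and the saddle point shows C5-H5 measuring 1.32 Å at the saddle point. The guess of 1.31 Å for C5-H5 proved 0.01 Å too short.

The radical partner deserves a look too. Across the three pictures N6-O3 gives N6-O3 measuring 1.25 Å at the path's reactant end, an N6-O3 distance of 1.32 Å in the transition structure and an N6-O3 distance of 1.36 Å at the path's end.

That leaves the new bond on the board. The product has H5-O3 at 0.98 Å at the product end, and the saddle point shows H5-O3 measuring 1.25 Å at the transition state. The guess of 1.21 Å for H5-O3 ended up 0.04 Å too short. Zero-point energy is not part of the electronic energies, and a hydrogen moves in this step.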